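Drawing first, groups around the reacting atoms. In `CC(=O)[C:3](=[CH2:5])[CH2:8][S:9][C:2]#[N:1]` the acetyl group sits directly on C3, the alkene carbon between C5 and C8. C8 is a methylene carrying S9, and S9 carries the cyano carbon C2, with N1 at the end of that group. In `COC(=O)C[C:3](=[CH2:5])[CH2:8][S:9][C:2]#[N:1]` the skeleton and labels stay, and C3 now carries the (methoxycarbonyl)methyl group: a methylene stands between C3 and the ester carbonyl.

Reading across to the product of the acetyl member, `[CH2:8]=[C:3]([CH2:5][N:1]=[C:2]=[S:9])C(C)=O`: N1-C5 forms and S9-C8 breaks. C3-C5 drops to a single bond, C8-C3 rises to a double bond, N1-C2 drops to a double bond, and C2-S9 rises to a double bond. The reacting atoms form a ring of six atoms at the transition state, in both members: N1, C2, S9, C8, C3, C5. Note the position of the change. The varied group is on C3, an atom that is neither end of the forming bond nor of the breaking one, yet next to both C5 and C8.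

Open questions for myself: what does swapping this group do to the barrier? Does either of the two bonds next door respond? Does the balance between them shift? Where does each step end?

Barrier, then. The level is ωB97M-V/def2-TZVP//B3LYP-D3(BJ)/def2-SVP in the gas phase and the energies are given in electronic energy, unless something else is named; a barrier is counted from the reactant at its lowest located minimum. With that settled, from the (methoxycarbonyl)methyl member to the acetyl member the barrier in electronic energy above the reactant at its lowest located minimum at ωB97M-V/def2-TZVP//B3LYP-D3(BJ)/def2-SVP in the gas phase goes down by 1.2 kcal/mol, from 28.7 kcal/mol to 27.5 kcal/mol.

Now the two transition states, one at a time. Charges are IAO charges and bond orders are Wiberg bond orders in the IAO basis, at B3LYP-D3(BJ)/def2-SVP. C8 and C5 both neighbour the varied group, and the bond at C8 is the one being broken, so I take that pair of bonds as a pair: which has come further, S9-C8 or N1-C5? At the transition state of the acetyl member, S9-C8 is further along than N1-C5. Turning to the other member, S9-C8 is further along than N1-C5 at the transition state of the (methoxycarbonyl)methyl member. Next, the overall progress and the charges on the ring atoms. Side by side, the two members are about the same in the mean share of their change in bond order that the two forming and breaking bonds have made, the charge on N1, the charge on S9 and the charge on C5, all at the transition state.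

What about the carbon that S9 is leaving? The charge on C8 at the transition state of the (methoxycarbonyl)methyl member, -0.22 e, is more negative than that at the transition state of the acetyl member, -0.19 e. And how evenly do the bonds change? The synchronicity at the transition state of the acetyl member, 0.72, is larger than that at the transition state of the (methoxycarbonyl)methyl member, 0.65. Placing the saddle point along the path, the transition state is central in both members.

Where the step ends is the remaining question. The reaction energy in electronic energy between the reactant and the product, each at its lowest located minimum at ωB97M-V/def2-TZVP//B3LYP-D3(BJ)/def2-SVP in the gas phase for the (methoxycarbonyl)methyl member, -4.0 kcal/mol, and that for the acetyl member, -3.3 kcal/mol, are about the same.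

For my own later comparison, the barriers once more at the geometry's own level: the barrier in electronic energy above the reactant at its lowest located minimum at B3LYP-D3(BJ)/def2-SVP in the gas phase for the (methoxycarbonyl)methyl member, 19.9 kcal/mol, and that for the acetyl member, 19.4 kcal/mol, are about the same.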